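We write the step on the board and take our time with it: `CC[N+:1](=[CH2:3])[O-:5].COC(=O)C[C:8](C)=[CH2:4]>>CC[N:1]1[CH2:3][C@:8](C)(CC(=O)OC)[CH2:4][O:5]1`. The forecaster judged the dipole small and reactive because C3 carries only hydrogens. As drawn, from left to right, this step is a 1,3-dipolar cycloaddition of a nitrone to an alkene. Partner A is `[CH2:3]=[N+:1]([O-:5])CC`, which bears N1, C3 and O5, and partner B is `[CH2:4]=[C:8](C)CC(=O)OC`, which bears C4 and C8. Two bonds form, C3-C8 and O5-C4, and a five-membered ring closes with N1 inside it. Let us look at the alkene of partner B. C4 is a bare methylene end, while C8 carries a methyl group and a methylene that bears the ester group. In the product, C8 is a quaternary carbon.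

The forecaster reasoned that the ester group sat too far off to conjugate with the alkene. It reasoned that orbital preferences would be weak. The forecaster argued that the two groups on C8 would resist a bond to a carbon about to become quaternary. In that case C3-C8 should be long at the transition state, and O5-C4 should be short. The forecaster expected the reactive dipole to keep the barrier from the complex in check, and the groups on C8 should push it up again. The transition state should sit centrally between reactants and product.

Now we go to the calculation and take these questions one at a time. We begin with the saddle point itself, which the calculation locates with a single imaginary frequency of 415i cm-1. We start with the bond that C8 has to make, and the optimised structure has a C3-C8 distance of 2.16 Å at the transition state. The forecast of 2.42 Å for C3-C8 turned out 0.26 Å too long. On the oxygen side, the new contact spans an O5-C4 distance of 2.07 Å. The forecast of 2.05 Å for O5-C4 turned out 0.02 Å too short, which counts as a hit. As a yardstick for the board, we note the finished ring, with a C3-C8 distance of 1.56 Å at the product end of the path and an O5-C4 distance of 1.42 Å.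

Next we need heights on the board. Here the level is ωB97M-V/def2-TZVP//B3LYP-D3(BJ)/def2-SVP in the gas phase, energies are told in electronic energy and a barrier is measured from the complex of the two partners, save where something else is named. A first figure is a barrier of 8.3 kcal/mol above the separated molecules, in electronic energy at B3LYP-D3(BJ)/def2-SVP in the gas phase. The climb that concerns us comes out as a barrier of 21.1 kcal/mol above the complex of the two partners, in electronic energy at ωB97M-V/def2-TZVP//B3LYP-D3(BJ)/def2-SVP in the gas phase. The blind forecast of 17.5 kcal/mol for the barrier in electronic energy above the complex of the two partners at ωB97M-V/def2-TZVP//B3LYP-D3(BJ)/def2-SVP in the gas phase turned out 3.6 kcal/mol too low. What does the top of that climb cost each molecule? On the reshaping of the two, the electronic distortion energy of partner A at B3LYP-D3(BJ)/def2-SVP in the gas phase, 15.4 kcal/mol, is larger than that of partner B, 14.2 kcal/mol. Against that bill we set an electronic interaction energy of -21.4 kcal/mol between the two distorted partners at the transition state at B3LYP-D3(BJ)/def2-SVP in the gas phase. The whole step comes with a reaction energy of -25.4 kcal/mol between the minima at the two ends of the path, in electronic energy at ωB97M-V/def2-TZVP//B3LYP-D3(BJ)/def2-SVP in the gas phase. Along the path the bonds change in one stage.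

Last comes the position of the saddle point on the path. Bond orders are Wiberg bond orders in the IAO basis and charges are IAO charges, at B3LYP-D3(BJ)/def2-SVP. We start with the old framework, where the optimised structure has a C3-N1 bond order of 1.35 at the transition state, a C8-C4 bond order of 1.46 and an N1-O5 bond order of 1.21. For the two new bonds, the bond order of C3-C8 at the transition state, 0.41, and that of O5-C4, 0.39, are about the same. How far have they come? C3-C8 has covered 43% of the way to its product bond order at the transition state, and O5-C4 has covered 41% of the way to its product bond order. The two forming bonds have made 42% of their change in bond order on average, with a synchronicity of 0.98 at the transition state. The blind forecast that the transition state would be central holds: the transition state is central.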